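The groups around the reacting atoms can be read straight off the drawing: `CC(=O)Oc1cc[c:7]([O:8]/[C:3](C)=[N:9]/C)cc1>>CC(=O)Oc1cc[c:7]([N:9](C)[C:3](C)=[O:8])cc1`. As drawn, from left to right, this step is a Chapman rearrangement.

The molecule on the left, `C/[N:9]=[C:3](\C)[O:8][c:7]1ccc(OC(C)=O)cc1`, is an aryl imidate. Ring carbon C7 carries O8, and O8 links it to C3, which holds a methyl group and a double bond to N9. N9 has two neighbours, C3 and a methyl group. The ring is a benzene ring with two substituents opposite each other: O8 stands on C7, and across from C7 sits an acetate ester group, bound to the ring through its own oxygen. Both ring neighbours of C7 are plain ring carbons, each with one hydrogen.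

The molecule on the right, `CC(=O)Oc1cc[c:7]([N:9](C)[C:3](C)=[O:8])cc1`, is an aryl amide. There N9 has three carbon neighbours: ring carbon C7, its methyl group and C3. O8 has one neighbour, C3, and is a carbonyl oxygen. C3 with its methyl group forms an acetyl group on N9.

The new bond on the product side is C7-N9, between the ring carbon and the nitrogen. The bond that is gone is C7-O8, between that same ring carbon and the oxygen. O8-C3 rises to a double bond. C3-N9 drops to a single bond.

The comparison is of electronic energies in the gas phase; the geometries come from B3LYP-D3(BJ)/def2-SVP and stay the same at both levels; reaction energies are differences between the reactant and the product, each at its lowest located minimum. From M06-2X/def2-TZVP to ωB97M-V/def2-TZVP this step's reaction energy goes from -19.6 kcal/mol to -20.9 kcal/mol, a shift of -1.3 kcal/mol. Over 151 counted steps of this class, shifts run from -1.7 kcal/mol to -0.7 kcal/mol in eight cases of ten, with a median of -1.2 kcal/mol; this step is among those counted and lies inside that span. On a further step of the class, take 1.2 kcal/mol off the value at M06-2X/def2-TZVP, and the result estimates that step's reaction energy at ωB97M-V/def2-TZVP; 0.5 kcal/mol is the margin (how far that span reaches from its median); the margin is on the shift between the two levels alone, not on how accurate either level is. Applied to this step, the rule turns -19.6 kcal/mol into -20.8 kcal/mol (less 1.2 kcal/mol), against -20.9 kcal/mol at ωB97M-V/def2-TZVP, 0.1 kcal/mol away, inside the margin.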